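`C[N+:2]([C-:1](c1ccccc1F)[CH:5]=[CH2:7])=[CH2:3]>>C[N:2]1[C:1](c2ccccc2F)=[CH:5][CH2:7][CH2:3]1`

`C[N+:2]([C-:1](c1cccc(C(F)(F)F)c1)[CH:5]=[CH2:7])=[CH2:3]>>C[N:2]1[C:1](c2cccc(C(F)(F)F)c2)=[CH:5][CH2:7][CH2:3]1`

Each of the two reactions drawn here, read from left to right, is a 1,5-electrocyclisation of a C-vinyl azomethine ylide.

Both reactions share one frame. Apart from the aryl ring, each reactant is built on an open chain of five atoms, C3, N2, C1, C5 and C7, and N2 also carries a methyl group. C3 is a methylene carbon joined to N2 by a double bond, and C5 and C7 form a vinyl group on C1, with C7 as its methylene end. The drawing places a positive formal charge on N2 and a negative formal charge on C1. The two ends of the chain join: C3-C7 forms, and no bond breaks as drawn. In the same step, N2-C3 drops to a single bond, C5-C7 drops to a single bond, and C1-C5 rises to a double bond. Each product carries no formal charges and holds a five-membered ring of one nitrogen and four carbons. Its ring double bond lies between C1 and C5, and the aryl ring stays on C1. That aryl ring is the one group that is changed. C1 forms no new bond to another atom, but it is an end of C1-C5, and it stands one atom away from each end of C3-C7. In the 2-fluorophenyl member, fluorine sits on the ring carbon adjacent to the carbon bonded to C1. In the 3-(trifluoromethyl)phenyl member, the trifluoromethyl group sits with one ring carbon between it and the carbon bonded to C1.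

Each structure is the one optimised at B3LYP-D3(BJ)/def2-SVP, whatever the level of its energy; no lower barrier is named where the two lie within 1.0 kcal/mol; a barrier means, for both members, the height above the reactant at its lowest located minimum; the numbers compared are electronic energies in the gas phase. At B3LYP-D3(BJ)/def2-SVP one finds a barrier of 12.0 kcal/mol for the 2-fluorophenyl member and of 11.1 kcal/mol for the 3-(trifluoromethyl)phenyl member; at 0.9 kcal/mol apart the two are too close to call. At ωB97M-V/def2-TZVP the calculation gives 10.6 kcal/mol for the 2-fluorophenyl member and 9.5 kcal/mol for the 3-(trifluoromethyl)phenyl member, a gap of 1.1 kcal/mol with the 3-(trifluoromethyl)phenyl member as the lower. The barriers move by -1.4 kcal/mol for the 2-fluorophenyl member and by -1.6 kcal/mol for the 3-(trifluoromethyl)phenyl member between B3LYP-D3(BJ)/def2-SVP and ωB97M-V/def2-TZVP; with its sign, as the 3-(trifluoromethyl)phenyl member's barrier less the 2-fluorophenyl member's, the gap reads -0.9 kcal/mol and then -1.1 kcal/mol: a move of 0.2 kcal/mol. For the 123 pairs counted in this class, which 79 reactions make up, the same change of level moves a barrier by 0.8 kcal/mol in the median and a pair's gap by 0.3 kcal/mol, sizes without sign; eight of ten gaps move by 1.1 kcal/mol or less; among the 61 pairs with a called gap at B3LYP-D3(BJ)/def2-SVP the order is the same at ωB97M-V/def2-TZVP for 50, the other way round for none and too close to call for 11; this pair is one of those counted. For a further pair of this class, take the gap at B3LYP-D3(BJ)/def2-SVP as the estimate of the gap at ωB97M-V/def2-TZVP, usually to within 1.1 kcal/mol; the barriers themselves move at least twice as far: 0.8 kcal/mol in the median against 0.3 kcal/mol; how true either level is lies outside these numbers. Worked on this pair: a move of 0.2 kcal/mol, within the allowance of 1.1 kcal/mol; too close to call at B3LYP-D3(BJ)/def2-SVP, the pair's order is called at ωB97M-V/def2-TZVP: the 3-(trifluoromethyl)phenyl member has the lower barrier.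

How often such an estimate holds was counted on some computed cases of the class; for further cases it may hold less often.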